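Exam question: follow the step `CC(C)(C)[C:5]1=[C:4](c2ncco2)[C:6](=[O:8])[C:7](=[O:1])[O:10]1>>CC(C)(C)[C:5]([C:4](c1ncco1)=[C:6]=[O:8])=[O:10].[C-:7]#[O+:1]` along its path, and state which bonds change, where the transition state lies and how high it stands.

Answer. The reactant holds a five-membered ring. C5 bears the tert-butyl group and is joined to the ring oxygen O10 and, by a double bond, to C4. C4 bears the oxazole ring. Its other ring neighbour C6 carries the carbonyl oxygen O8, and C7 carries the carbonyl oxygen O1 and closes the ring between C6 and O10. As drawn, from left to right, this step is a loss of carbon monoxide from a furan-2,3-dione to an alpha-oxoketene. Two bonds break, O10-C7 and C7-C6, and both sit at C7. C7 leaves with O1 as `[C-]#[O+]`, and the remaining atoms make up `CC(C)(C)[C:5](=[O:10])[C:4](=[C:6]=[O:8])c1ncco1`. As drawn, O10-C5 rises to a double bond, C4-C5 drops to a single bond, C6-C4 rises to a double bond and C7-O1 rises to a triple bond.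

From these structures the forecaster reasoned that both bonds would go in one stage through a single transition state. It expected O10-C7 to stretch first because O10 could relay its electron pair into the C4-C5 double bond and onto C6. C7-C6 should then lengthen and the fragments should part. The forecaster judged that the loss of a small stable molecule should be only moderately uphill, so it expected a central transition state. The forecaster guessed a barrier of the height needed for reaction on warming.

For the numbers that answer all this, unless something else is named, an energy here is an electronic energy at B3LYP-D3(BJ)/def2-SVP in the gas phase, and a barrier is counted from the minimum at the reactant end of the path. The bond orders are of Wiberg's kind, in the IAO basis. Watch O10-C7 and C7-C6: at 1% of the stretch of the path in which the bonds change the electronic energy at B3LYP-D3(BJ)/def2-SVP in the gas phase is 6.4 kcal/mol above the minimum at the reactant end of the path, with O10-C7 at 1.45 Å (bond order 0.89), C7-C6 at 1.61 Å (0.84).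

Where on the path does the transition state lie? The transition state lies at 55% of the stretch of the path in which the bonds change. The blind forecast that the transition state would be central does not hold: the two breaking bonds have made 74% of their change in bond order at the transition state, on average: by that measure (under 40% early, over 60% late) it is late; where it lies on the way, in per cent of the stretch, is another measure.

Do O10-C7 and C7-C6 change together or one after the other? O10-C7 is half changed at 26% of the stretch of the path in which the bonds change, and C7-C6 is half changed at 42% of that stretch. The blind forecast that O10-C7 would change before C7-C6 along the path holds: along the path O10-C7 changes before C7-C6. As for the shape of the profile, the forecast that the path would run in one stage does not hold: the path runs in two stages through a single transition state, with no minimum between them.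

How high does the path climb at the transition state? In the calculation the climb comes out as a barrier in electronic energy above the minimum at the reactant end of the path at ωB97M-V/def2-TZVP//B3LYP-D3(BJ)/def2-SVP in the gas phase that comes to 30.1 kcal/mol. Next to it stands a barrier in electronic energy above the minimum at the reactant end of the path at B3LYP-D3(BJ)/def2-SVP in the gas phase that comes to 33.1 kcal/mol. The blind forecast of 30.0 kcal/mol for the barrier in electronic energy above the minimum at the reactant end of the path at B3LYP-D3(BJ)/def2-SVP in the gas phase was 3.1 kcal/mol too low.

Return to O10-C7 and C7-C6: at 76% of the stretch of the path in which the bonds change the electronic energy at B3LYP-D3(BJ)/def2-SVP in the gas phase is 31.7 kcal/mol above the minimum at the reactant end of the path, with O10-C7 at 2.33 Å (bond order 0.11), C7-C6 at 2.45 Å (0.12). At 76% of that stretch the path is not yet at its end: the energy there lies 10.4 kcal/mol above the minimum at the product end of the path. The step as a whole carries a reaction energy of 21.3 kcal/mol in electronic energy between the minima at the two ends of the path at B3LYP-D3(BJ)/def2-SVP in the gas phase. With the geometries unchanged, a better level, ωB97M-V/def2-TZVP, gives this step a reaction energy of +13.7 kcal/mol.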